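I start with what is drawn. One partner is `C[N-:8][N+:4]#[C:1]C(F)(F)F`, a chain of three atoms: N8, N4, C1. A methyl group sits on N8, and a trifluoromethyl group sits on C1. These two end atoms are the ones that react. N4 stands between them and takes no new bond.

The other partner is the alkyne `OC[C:5]#[CH:2]`. C2 carries a hydrogen, and C5 carries the hydroxymethyl group. In the second member the alkyne is `COB(OC)[C:5]#[CH:2]`, with the dimethoxyboryl group on C5. Everything else stays the same.

I write the whole reaction out: `C[N-:8][N+:4]#[C:1]C(F)(F)F.OC[C:5]#[CH:2]>>C[n:8]1[n:4][c:1](C(F)(F)F)[cH:2][c:5]1CO`. Two bonds form, C1-C2 and N8-C5, and a ring of five atoms closes. The products are `C[n:8]1[n:4][c:1](C(F)(F)F)[cH:2][c:5]1CO` and `COB(OC)[c:5]1[cH:2][c:1](C(F)(F)F)[n:4][n:8]1C`. I read the position of the change from these. The varied group stands directly on C5, an atom that takes a new bond, and N8 is its new neighbour.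

From the structures alone, what should this change do? The forecaster reasoned that the hydroxymethyl group would be a saturated spectator. It reasoned that the empty p orbital on boron would conjugate with the triple bond. The forecaster expected boron to take up electron density at C5 as N8 approached. It thought a weak contact between N8 and boron might cut into that advantage. The forecaster concluded that the dimethoxyboryl member would have the lower barrier. The forecaster guessed a figure for the gap as well.

What follows is electronic energy at ωB97M-V/def2-TZVP on geometries from B3LYP-D3(BJ)/def2-SVP in the gas phase, with each barrier counted from the complex of the two partners, wherever nothing else is named. Now the barriers themselves: the blind forecast that the dimethoxyboryl member would have the lower barrier holds: the barrier in electronic energy above the complex of the two partners at ωB97M-V/def2-TZVP//B3LYP-D3(BJ)/def2-SVP in the gas phase for the dimethoxyboryl member, 8.0 kcal/mol, is lower than that for the hydroxymethyl member, 12.0 kcal/mol. The blind forecast of 2.0 kcal/mol for the gap by which the dimethoxyboryl member would lie below the other, both barriers taken in electronic energy above the complex of the two partners at ωB97M-V/def2-TZVP//B3LYP-D3(BJ)/def2-SVP in the gas phase, came out 2.0 kcal/mol too small, which counts as a hit. In the calculation, the barrier in electronic energy above the complex of the two partners at ωB97M-V/def2-TZVP//B3LYP-D3(BJ)/def2-SVP in the gas phase of the dimethoxyboryl member lies 4.0 kcal/mol below that of the hydroxymethyl member.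

I check the barriers once more from the geometry calculation. The hydroxymethyl member has an 8.1 kcal/mol barrier in electronic energy above the complex of the two partners at B3LYP-D3(BJ)/def2-SVP in the gas phase for the hydroxymethyl member. The dimethoxyboryl member has a 6.1 kcal/mol barrier in electronic energy above the complex of the two partners at B3LYP-D3(BJ)/def2-SVP in the gas phase for the dimethoxyboryl member.

I turn to the transition states. By bond order is meant the Wiberg bond order in the IAO basis, by charge the IAO charge, at B3LYP-D3(BJ)/def2-SVP. The transition state is early in both members. I take N8-C5, the bond at the changed carbon, and then C1-C2 at the other end of the alkyne. The two members are about the same in the share of its change in bond order that C1-C2 has made, the share of its change in bond order that N8-C5 has made and the charge on C1, all at the transition state.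

Now the end of the path. The reaction energy in electronic energy between the minima at the two ends of the path at ωB97M-V/def2-TZVP//B3LYP-D3(BJ)/def2-SVP in the gas phase for the hydroxymethyl member, -114.0 kcal/mol, is lower than that for the dimethoxyboryl member, -109.6 kcal/mol.

Back to the transition states, and to the atoms of the alkyne. I begin with the carbon that bears the group: the charge on C5 at the transition state of the hydroxymethyl member, -0.01 e, is more positive than that at the transition state of the dimethoxyboryl member, -0.13 e. Its neighbour comes next: the charge on C2 at the transition state of the dimethoxyboryl member, -0.20 e, is more positive than that at the transition state of the hydroxymethyl member, -0.23 e. That leaves the nitrogen bonding to C5: the charge on N8 at the transition state of the hydroxymethyl member, -0.21 e, is more negative than that at the transition state of the dimethoxyboryl member, -0.16 e.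

Does the barrier go along with the charge on N8 in this pair?

In this pair the lower barrier in electronic energy above the complex of the two partners at ωB97M-V/def2-TZVP//B3LYP-D3(BJ)/def2-SVP in the gas phase goes with the less negative charge on N8 at the transition state.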